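What could the forecaster see? The structures, the list of bonds that change, and the question. It saw no number. I start from the same place.

The reactant is `C=[CH:3][N:2](O)[CH2:5][NH:7]C`. N2 carries a hydroxy group, the vinyl carbon C3 and the methylene carbon C5. C5 is joined to N7, which bears a methyl group and a hydrogen. The products are `O[N:2]=[CH2:5]` and `C=[CH:3][NH:7]C`. I read off the changes. N7-C3 forms. N2-C3 breaks. C5-N7 breaks. C5-N2 rises to a double bond. The vinyl group moves from one nitrogen to the other, and the methylene carbon stays with N2. The reacting atoms C3, N2, C5 and N7 make a ring of four atoms at the saddle point.

Now the forecast. The forecaster reasoned that a ring this small would give poor overlap between the departing bond and the arriving one, so it expected a high barrier. It thought the hydroxy group should make N2 a tolerable leaving group. It thought the lone pair on N7 could attack C3 once N2 began to leave. It argued that the emerging double bond to C5 would pay back some of the cost. It judged that attack at C3 would get no special electronic help. On geometry, the forecaster pictured both bonds to C3 as partly made, and it expected the breaking one to be slightly longer than the forming one. It assumed that making and breaking would be balanced, so the transition state should sit centrally.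

I go to the calculation. Geometry comes before energy. I take the new bond to C3. The optimised saddle point has an N7-C3 distance of 1.58 Å at the transition state. The forecast of 1.94 Å for N7-C3 came out 0.36 Å too long. For reference, the same contact ends as an N7-C3 distance of 1.37 Å at the product end of the path.

Then the bond that C3 gives up. It starts with an N2-C3 distance of 1.39 Å at the reactant end of the path. The saddle point shows an N2-C3 distance of 1.81 Å at the transition state. On this distance, the forecast of 1.98 Å for N2-C3 came out 0.17 Å too long.

The third bond is C5-N7. I find a C5-N7 distance of 1.44 Å at the reactant end of the path and then a C5-N7 distance of 1.52 Å at the transition state.

What moves in the imaginary mode? There is a single imaginary frequency of 371i cm-1. Within that mode, of the stretching of the three forming and breaking bonds in the imaginary mode, N2-C3 makes up 78%.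

How far has each bond come? A convention is needed: bond orders are Wiberg bond orders in the IAO basis and charges are IAO charges, at B3LYP-D3(BJ)/def2-SVP. By that count, N7-C3 has covered 64% of the way to its product bond order at the transition state. Next, N2-C3 has covered 49% of the way to its product bond order. And C5-N7 has covered 16% of the way to its product bond order. As for the sequence, along the path C5-N7 lags behind N2-C3, and the path runs in one stage. Over all three, the three forming and breaking bonds have made 43% of their change in bond order on average at the transition state. Where does that place the saddle point? The blind forecast that the transition state would be central holds: the transition state is central.

I look at the charges on the two nitrogens. N7 carries -0.40 e on N7 at the reactant end of the path and -0.12 e on N7 at the transition state. N2 carries -0.06 e on N2 at the reactant end of the path and -0.24 e on N2 at the transition state.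

Now the energies. The convention: the level is ωB97M-V/def2-TZVP//B3LYP-D3(BJ)/def2-SVP in the gas phase and the energies are given in electronic energy, unless something else is named; a barrier is counted from the minimum at the reactant end of the path. The two ends of the path are linked by a reaction energy in electronic energy between the minima at the two ends of the path at ωB97M-V/def2-TZVP//B3LYP-D3(BJ)/def2-SVP in the gas phase that comes to 4.6 kcal/mol. How high is the climb? In the calculation it is a 62.1 kcal/mol barrier in electronic energy above the minimum at the reactant end of the path at ωB97M-V/def2-TZVP//B3LYP-D3(BJ)/def2-SVP in the gas phase. The blind forecast of 42.0 kcal/mol for the barrier in electronic energy above the minimum at the reactant end of the path at ωB97M-V/def2-TZVP//B3LYP-D3(BJ)/def2-SVP in the gas phase came out 20.1 kcal/mol too low.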